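How do the two molecules in `C[C:1]#[N+:5][CH2-:2].CCN(C)[C:9]#[N:3]>>CCN(C)[C:9]1=[N:3][CH2:2][N:5]=[C:1]1C` become one ring, and how hard is that step?

Start with the bonds to be made: C1-C9 forms and C2-N3 forms. No bond breaks outright as drawn. As drawn, from left to right, this step is a 1,3-dipolar cycloaddition of a nitrile ylide to a nitrile. To keep the two molecules apart, partner A is `[CH2-:2][N+:5]#[C:1]C`, which bears C1, C2 and N5, and partner B is `CCN(C)[C:9]#[N:3]`, which bears N3 and C9. The product `CCN(C)C1=NCN=C1C` holds a five-membered ring.

Now look at what sits on the reacting atoms. C1 carries a methyl group and is drawn with a triple bond to N5, which has a formal positive charge. C2 is a methylene end on N5 and has the formal negative charge. C9 carries a nitrogen with an ethyl and a methyl group, and C9-N3 is drawn triple in partner B and double in the product, while C1-N5 likewise drops from triple to double.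

That leaves several open questions. How long are the two new links at the transition state? How far has each come? Which partner gives electrons? What does the climb cost, and where does the step end?

Take the geometry to begin with. The saddle point, with a single imaginary frequency of 297i cm-1, has lengths of 2.40 Å for C1-C9 and 2.32 Å for C2-N3 at the transition state. At the other end of the path stand C1-C9 at 1.51 Å at the product end of the path and C2-N3 at 1.44 Å.

Bond orders come next, and the charges are IAO charges and the bond orders are of Wiberg's kind, in the IAO basis, at B3LYP-D3(BJ)/def2-SVP. Which of the two new bonds has come further? C1-C9 and C2-N3 are about equally far along at the transition state. The optimised structure carries C1-C9 with a bond order of 0.23 at the transition state and C2-N3 with a bond order of 0.21. Of the bonds already present, it has C9-N3 with a bond order of 2.48 and C2-N5 with a bond order of 1.54. Where does that put the saddle point along the path? On average the two forming bonds stand at 21% of their change in bond order, and this is an early transition state. Along the path the bonds change in one stage.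

Which partner gives electrons? Partner A has given up 0.15 e of charge at the transition state, and partner B has taken up 0.15 e of charge at the transition state.

Now for the energies. Barriers are counted from the complex of the two partners; unless something else is named they are given in electronic energy, in the gas phase, at ωB97M-V/def2-TZVP//B3LYP-D3(BJ)/def2-SVP. How high is the climb? The calculation gives a barrier in electronic energy above the complex of the two partners at ωB97M-V/def2-TZVP//B3LYP-D3(BJ)/def2-SVP in the gas phase that comes to 12.7 kcal/mol.

What does it cost to bend each partner into its shape at the saddle point? In the calculation, the electronic distortion energy of partner A at B3LYP-D3(BJ)/def2-SVP in the gas phase, 10.5 kcal/mol, and that of partner B, 10.0 kcal/mol, are about the same. Once bent, the partners meet with an electronic interaction energy of -14.9 kcal/mol between the two distorted partners at the transition state at B3LYP-D3(BJ)/def2-SVP in the gas phase.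

Where does the step end? The path closes with a reaction energy of -67.3 kcal/mol in electronic energy between the minima at the two ends of the path at ωB97M-V/def2-TZVP//B3LYP-D3(BJ)/def2-SVP in the gas phase.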